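Let us start with what the forecaster could see, and what not. It had the two drawn molecules, the list of bonds that change, the level and the medium; it had no number from the calculation. You have the same drawings in front of you: partner A is `[CH2-:3]/[N+:9](C)=[CH:7]\C#N`, which bears C3, C7 and N9, and partner B is `[CH:8]#[C:1]CC`, which bears C1 and C8. In partner A the nitrogen N9 stands between a methylene end, C3, and a carbon, C7, that bears the cyano group. In partner B the triple bond joins C1, which bears the ethyl group, to C8, which bears a hydrogen. C7-C1 forms, C3-C8 forms, and so a five-membered ring closes in the product `CCC1=CCN(C)[C@H]1C#N`.

How did the reasoning go from there? The forecaster reasoned that a plain alkyl alkyne would be a poor match for this dipole. It thought that the cyano group would stabilise partner A and weaken the driving interaction further. It reasoned also that an alkyne would be stiffer than an alkene, so the climb was expected to lie above that for activated alkenes.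

What about the two new bonds? The forecaster thought that C3 would carry the greater part of the negative charge (probably a mistake, since the cyano group draws that charge towards the C7 end) and that C8 would be the more accessible end of the alkyne. C3-C8 should therefore be the shorter contact at the saddle point. The forecaster argued that C7-C1 would be the longer one, since C7 would be stabilised by the cyano group and C1 carries the ethyl group. Finally, the forecaster reasoned that making two single bonds out of pi bonds would release much energy, so the saddle point should come early.

Now to the optimised saddle point, geometry before energy. Its vibrations include a single imaginary frequency of 356i cm-1. How long is the contact at the cyano-bearing carbon? The structure has a C7-C1 distance of 2.57 Å at the transition state; the forecast of 2.45 Å for C7-C1 is 0.12 Å shorter than the calculated value and counts as a hit. At the methylene end you find a C3-C8 distance of 2.30 Å. For this bond, the forecast of 2.22 Å for C3-C8 is 0.08 Å shorter than the calculated value and counts as a hit.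

How far have the bonds come at that point? One convention is needed: by bond order is meant the Wiberg bond order in the IAO basis, by charge the IAO charge, at B3LYP-D3(BJ)/def2-SVP. On that scale C7-C1 has made 19% of its change in bond order at the transition state, and C3-C8 has made 27% of its change in bond order. The average is the figure to keep in mind: the two forming bonds have made 23% of their change in bond order on average. On the position of the saddle point along the path, the blind forecast that the transition state would be early holds: the transition state is early.

That leaves the energies, and you need their convention as well: unless something else is named, an energy here is an electronic energy at ωB97M-V/def2-TZVP on geometries from B3LYP-D3(BJ)/def2-SVP in the gas phase, and a barrier is counted from the complex of the two partners. How much is released from one end of the path to the other? The two minima are separated by a reaction energy of -71.5 kcal/mol in electronic energy between the minima at the two ends of the path at ωB97M-V/def2-TZVP//B3LYP-D3(BJ)/def2-SVP in the gas phase. And how high is the climb? The calculation gives a barrier of 8.9 kcal/mol in electronic energy above the complex of the two partners at ωB97M-V/def2-TZVP//B3LYP-D3(BJ)/def2-SVP in the gas phase. The blind forecast of 22.0 kcal/mol for the barrier in electronic energy above the complex of the two partners at ωB97M-V/def2-TZVP//B3LYP-D3(BJ)/def2-SVP in the gas phase lies 13.1 kcal/mol over the calculated value.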